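`FC(F)[C:1]#[N+:7][S-:6].COC(=O)O[CH:8]=[C:9](C)C>>COC(=O)O[C@H:8]1[S:6][N:7]=[C:1](C(F)F)[C:9]1(C)C`

`[CH:1]#[N+:7][S-:6].COC(=O)O[CH:8]=[C:9](C)C>>COC(=O)O[C@H:8]1[S:6][N:7]=[CH:1][C:9]1(C)C`

Each of the two reactions drawn here, read from left to right, is a 1,3-dipolar cycloaddition of a nitrile sulfide to an alkene.

The single change between the two structures is the group on C1: the difluoromethyl member has a difluoromethyl group there, and the hydrogen member has a hydrogen. C1 is itself a reacting atom, one that takes on a new bond in both members. Everything else in the two drawings is the same. The first molecule in each reaction contains a short, linear-looking chain of three heavy atoms: C1 is triple-bonded to N7, N7 carries a formal plus charge, and S6, on the far side of N7, carries a formal minus charge. The partner is the same enol carbonate in both members. Its alkene carbon C8 bears a hydrogen and the oxygen of the methyl carbonate group, and its other alkene carbon C9 bears two methyl groups.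

In both members, two bonds form: C1-C9 and S6-C8. No bond breaks outright as drawn. C9-C8 drops to a single bond, and C1-N7 is drawn triple on the left and double on the right. Each product holds a five-membered ring of one sulfur, one nitrogen and three carbons. Going round it, the atoms run S6, N7, C1, C9, C8. The carbonate stays on C8, the two methyl groups stay on C9, and the difluoromethyl group or the hydrogen stays on C1.

All barriers here are electronic energies in the gas phase; for either member a barrier is the height above the separated molecules; the geometries come from B3LYP-D3(BJ)/def2-SVP for both levels; a gap is called only where it is larger than 1.0 kcal/mol. For the difluoromethyl member the barrier at M06-2X/def2-TZVP is 9.5 kcal/mol, for the hydrogen member it is 12.3 kcal/mol; between the two lies a gap of 2.8 kcal/mol, the difluoromethyl member being the lower. The difluoromethyl member's barrier stands at 8.2 kcal/mol and the hydrogen member's at 11.3 kcal/mol at ωB97M-V/def2-TZVP: the two lie 3.1 kcal/mol apart, and the difluoromethyl member has the lower barrier. Between M06-2X/def2-TZVP and ωB97M-V/def2-TZVP the two barriers move by -1.3 kcal/mol (the difluoromethyl member) and -1.0 kcal/mol (the hydrogen member); the gap, the hydrogen member's barrier less the difluoromethyl member's, goes from +2.8 kcal/mol to +3.1 kcal/mol: a move of 0.3 kcal/mol. Over 1,039 counted pairs, made of 586 reactions of this class, the same change of level moves a barrier by 1.3 kcal/mol in the median and a pair's gap by 0.3 kcal/mol, sizes without sign; eight of ten gaps move by 0.5 kcal/mol or less; among the 696 pairs with a called gap at M06-2X/def2-TZVP the order is the same at ωB97M-V/def2-TZVP for 641, the other way round for none and too close to call for 55; the count takes in this pair too. For a further pair of this class, what the gap is at M06-2X/def2-TZVP serves as the estimate at ωB97M-V/def2-TZVP, and eight of ten stay within 0.5 kcal/mol of that; the barriers themselves move at least twice as far: 1.3 kcal/mol in the median against 0.3 kcal/mol; these numbers are on the change of level alone, not on how true either level is. This pair's own move of the gap, 0.3 kcal/mol, lies within the 0.5 kcal/mol that covers eight cases of ten; the pair's order holds: the difluoromethyl member has the lower barrier at M06-2X/def2-TZVP and at ωB97M-V/def2-TZVP.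

How often such an estimate holds was counted on some computed cases of the class; for further cases it may hold less often.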